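As drawn, the five-membered ring diene `Cl[C:7]1=[CH:3][CH:4]=[CH:9]C1` carries a chlorine atom on C7, one end of its diene unit, while the other end, C9, bears only hydrogen. In `[CH2:5]=[CH:6]C#N` the cyano group sits on C6, and C5 is a plain methylene end. The product `N#C[C@@H:6]1[CH2:5][C@:7]2(Cl)[CH:3]=[CH:4][C@H:9]1C2` requires two new bonds: C7-C5 forms and C9-C6 forms. The reacting atoms make a ring of six atoms at the endo transition state.

The forecaster reasoned that chlorine on C7 should change the diene's reactivity only slightly. It reasoned that joining C7 to C5 should be the less polarised of the two possible orientations, so the barrier was expected to lie somewhat above that of the parent cyclic diene. A further small penalty was expected for the quaternary centre arising at C7. The forecaster thought that exchanging two pi bonds for two sigma bonds should release much energy, and that the bridgehead chlorine should trim that release slightly.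

A convention comes before any value: barriers are counted from the separated molecules; unless something else is named they are given in electronic energy, in the gas phase, at ωB97M-V/def2-TZVP//B3LYP-D3(BJ)/def2-SVP. For this saddle point the calculation gives a barrier of 14.4 kcal/mol in electronic energy above the separated molecules at ωB97M-V/def2-TZVP//B3LYP-D3(BJ)/def2-SVP in the gas phase. On the height of the climb, the blind forecast of 17.5 kcal/mol for the barrier in electronic energy above the separated molecules at ωB97M-V/def2-TZVP//B3LYP-D3(BJ)/def2-SVP in the gas phase came out 3.1 kcal/mol too high. The blind forecast of -31.0 kcal/mol for the reaction energy in electronic energy between the separate, relaxed molecules of the two sides at ωB97M-V/def2-TZVP//B3LYP-D3(BJ)/def2-SVP in the gas phase came out 1.7 kcal/mol too high, which counts as a hit.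

The kind of energy is varied next. With vibrational corrections, going from electronic energy to electronic energy with zero-point energy at B3LYP-D3(BJ)/def2-SVP in the gas phase raises the barrier, counted from the separated molecules, by 1.9 kcal/mol. The enthalpy version is a barrier of 15.4 kcal/mol in enthalpy above the separated molecules at ωB97M-V/def2-TZVP//B3LYP-D3(BJ)/def2-SVP in the gas phase. The harmonic free-energy version is a barrier of 29.3 kcal/mol in free energy (harmonic, 1 atm) above the separated molecules at ωB97M-V/def2-TZVP//B3LYP-D3(BJ)/def2-SVP in the gas phase. In the treatment of low modes after Grimme, each vibration's entropy is placed between that of a harmonic oscillator and that of a free rotor, closer to the rotor the softer the vibration, while zero-point energy and enthalpy stay harmonic. Under that treatment the same saddle point shows a barrier of 29.5 kcal/mol in free energy (low modes after Grimme, 1 atm) above the separated molecules at ωB97M-V/def2-TZVP//B3LYP-D3(BJ)/def2-SVP in the gas phase. Changing the standard state leads to a barrier of 27.6 kcal/mol in free energy (low modes after Grimme, 1 M) above the separated molecules at ωB97M-V/def2-TZVP//B3LYP-D3(BJ)/def2-SVP in the gas phase.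

Finally the level is varied: on the geometries optimised at B3LYP-D3(BJ)/def2-SVP, the saddle point's and those of the minima on both sides, the barrier in electronic energy above the separated molecules in the gas phase comes to 9.3 kcal/mol at B3LYP-D3(BJ)/def2-SVP, 18.2 kcal/mol at B3LYP/6-31G(d), 14.5 kcal/mol at ωB97X-D/6-311+G(d,p), 16.6 kcal/mol at ωB97X-D/def2-TZVP and 14.4 kcal/mol at ωB97M-V/def2-TZVP.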